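`C/[CH:4]=[S+:1]/[O-:6].O=C(c1ccco1)[CH:3]=[CH2:9]`

Start with the ring of atoms in which the bonds change: at the saddle point the reacting atoms form a ring of five, running C4, S1, O6, C9, C3 and back to C4, and the whole step as drawn is `C/[CH:4]=[S+:1]/[O-:6].O=C(c1ccco1)[CH:3]=[CH2:9]>>C[C@@H:4]1[S:1][O:6][CH2:9][C@@H:3]1C(=O)c1ccco1`. As drawn, from left to right, this step is a 1,3-dipolar cycloaddition of a sulfine (a thiocarbonyl oxide) to an alkene.

Note to self: take the partners one at a time. The sulfine is `C/C=[S+]/[O-]`, with labels `C/[CH:4]=[S+:1]/[O-:6]`. Its carbon, C4, carries a methyl group and one hydrogen. C4 is double-bonded to S1, S1 has the formal positive charge, and O6, singly bound to S1, has the formal negative charge. S1 and O6 carry no further group.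

The alkene is `C=CC(=O)c1ccco1`, with labels `O=C(c1ccco1)[CH:3]=[CH2:9]`. Its terminal carbon, C9, is a bare methylene end with two hydrogens. Its inner carbon, C3, holds one hydrogen and the carbonyl carbon of a ketone. That carbonyl carbon is joined on its other side to a furan ring, at the ring carbon next to the furan oxygen. The ketone and the furan stand outside the five reacting atoms, and both are drawn unchanged in the product.

Now the bonds, atom by atom. C4-C3 forms, joining the sulfine carbon to the inner alkene carbon. O6-C9 forms, joining the sulfine oxygen to the methylene end. Those are the two new bonds, and both belong to this one step. C4-S1 drops to a single bond, and C3-C9 drops to a single bond. S1-O6 is drawn single on both sides of the arrow, and the formal charges on S1 and O6 are gone in the product.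

The product is `C[C@@H:4]1[S:1][O:6][CH2:9][C@@H:3]1C(=O)c1ccco1`, a saturated five-membered ring made of S1, O6, C9, C3 and C4, with sulfur and oxygen bonded to each other. The methyl group remains on C4 and the ketone on C3, so these two groups end up on neighbouring ring carbons. C9 is a methylene between O6 and C3. C4 and C3 each keep one hydrogen and are stereocentres as drawn. The calculation has the saddle point endo, with the ketone's carbonyl group s-cis to the reacting C3-C9 double bond.

A bond's progress is the share made of its change in Wiberg bond order from end to end of the path; the energies, electronic, in the gas phase, at B3LYP-D3(BJ)/def2-SVP, count from the complex of the two partners. The barrier comes to 10.4 kcal/mol, the reaction energy to -33.4 kcal/mol. The saddle point has C4-C3 at 2.42 Å (bond order 0.27) and O6-C9 at 1.92 Å (bond order 0.46). There the two forming bonds have come 37% of their way on the mean; in its class, 299 steps computed alike, the median is 37% and eight of ten lie between 33% and 39%: this step lies inside that span. Up to a reaction energy of -30.6 kcal/mol, their median, these steps make up the more downhill half, with saddle points at a median of 36%; the other half at 38%: in this class the bonds have come less far at the saddle points of the more downhill steps; this step is of the more downhill half. Beside two other classes computed alike, from the most downhill on, each with its median reaction energy and the median of how far the bonds have come at its saddle points: 78 steps of the kind a Diels-Alder reaction with an alkyne as the dienophile: -54.9 kcal/mol, 29%; this step's own class, 299 steps: -30.6 kcal/mol, 37%; 34 steps of the kind a Nazarov cyclisation: -2.8 kcal/mol, 45%. Within 4 points of the median of this step's class: there lie eight of ten or more of its steps, and so much a next step of the class has to allow for; less far the more downhill that next step is. A basis as small as def2-SVP describes oxidised sulfur poorly. This step's barrier is better taken from ωB97M-V/def2-TZVP, which on the same geometries gives 18.2 kcal/mol. For steps of this kind ωB97M-V/def2-TZVP puts the reaction energy about 4 kcal/mol higher than B3LYP-D3(BJ)/def2-SVP does, which would make it about -29 kcal/mol for this step. At ωB97M-V/def2-TZVP the median reaction energy for this step's class would be about -27 kcal/mol in place of -30.6 kcal/mol.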